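Which bonds have to be made and broken in `CS[C:9]1=[C:10](C)[C@:2]2(F)[C:11](=O)[O:8][C@H:6]1[CH:4]=[CH:3]2>>O=[C:11]=[O:8].CS[c:9]1[cH:6][cH:4][cH:3][c:2](F)[c:10]1C`? As drawn, from left to right, this step is a retro-Diels-Alder loss of carbon dioxide from the bicyclic adduct of a 2-pyrone and an alkyne. Before you answer, read the reactant. What do you see? You see a six-membered carbon ring of C2, C10, C9, C6, C4 and C3, with double bonds drawn at C10-C9 and C3-C4. A lactone link of two atoms bridges C2 and C6: the carbonyl carbon C11 is joined to C2, and O8 is joined to C11 and C6.

What sits at the reacting atoms? C2 carries fluorine, C6 carries one hydrogen, C3 and C4 carry one hydrogen each, C10 carries a methyl group, and C9 carries a methylthio group through its sulfur. C11 carries the carbonyl oxygen.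

Now for the answer. Two bonds break, C2-C11 and C6-O8, and no pair of atoms that starts unbonded ends up bonded. So is that the whole change? No, because the remaining bonds have to be reorganised. In the departing fragment, O8-C11 rises to a double bond. In the carbon ring, C2-C3, C2-C10, C4-C6 and C6-C9 gain double-bond character. The two drawn double bonds, C3-C4 and C10-C9, give up their isolated double-bond form and become bonds of the new ring.

What is new on the right-hand side? There is a benzene ring, in which C2 now bears fluorine with no link to C11, and C6 bears hydrogen with no link to O8. Beside it stands a molecule of carbon dioxide, made of C11, O8 and the former carbonyl oxygen.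

In this class one molecule passes through the saddle point; level, geometries and harmonic frequencies: B3LYP-D3(BJ)/def2-SVP; an ideal gas, 298.15 K, 1 atm; barriers count from the reactant at its lowest located minimum. The Gibbs free energy of activation is the electronic barrier plus the changes in zero-point energy and thermal enthalpy, plus the entropy term, which is minus the temperature times the change in entropy. 14.7 kcal/mol in electronic energy, 12.7 kcal/mol in free energy: a correction of -2.0 kcal/mol. The entropy term alone comes to -0.3 kcal/mol: a single molecule keeps its translation and nearly all its rotation on the way to the saddle point. Over 163 counted reactions of the class: a median of -1.9 kcal/mol, -2.2 kcal/mol to -1.5 kcal/mol for four in five; here it lies inside that range. For a further reaction of the class: its electronic barrier less 1.9 kcal/mol, margin 0.4 kcal/mol: enough in at least four of five counted reactions. Here: 14.7 kcal/mol less 1.9 kcal/mol leaves 12.8 kcal/mol, against 12.7 kcal/mol computed: 0.1 kcal/mol apart, inside the margin.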